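Four bonds have to change in `CO[C:4]1=[N:6][C@H:2](c2cccc(C#N)c2)[CH2:1]1>>CO[C:4](/[N:6]=[CH:2]/c1cccc(C#N)c1)=[CH2:1]`: C1-C2, C1-C4, N6-C2 and C4-N6. As drawn, from left to right, this step is a four-electron ring opening of a 1-azetine.

Read them off the drawing. The reactant, `CO[C:4]1=[N:6][C@H:2](c2cccc(C#N)c2)[CH2:1]1`, is a four-membered ring of three carbons and one nitrogen. Walking round it, C4 carries the methoxy group and is double-bonded to N6. N6 is joined to C2. C2 carries one hydrogen and the aryl group. C1 is a methylene bonded to both C2 and C4. The aryl group is a phenyl ring with a cyano group meta to the point where it joins C2. C2 is the one stereocentre in the reactant, drawn with a set configuration.

Now the changes. C1-C2 breaks, and it is the one bond on the list that does, which takes the methylene carbon off the aryl-bearing carbon. C1-C4 rises to a double bond, so C1 ends as a terminal methylene on C4. N6-C2 rises to a double bond, with C2 still holding its hydrogen and the aryl group. C4-N6 drops to a single bond. Those last three pairs of atoms are all bonded in the reactant already, so no two atoms that start apart end up joined.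

The product, `[CH2:1]=[C:4](/[N:6]=[CH:2]/c1cccc(C#N)c1)OC`, is an open chain with its reacting atoms in the order C1, C4, N6, C2. The chain has two double bonds, one between carbons and one between carbon and nitrogen, linked through the C4-N6 single bond. C2 is no longer a stereocentre, and the N6-C2 double bond is drawn with C4 and the aryl group on opposite sides of it.

As for what sits on the reacting atoms: the oxygen of the methoxy group is on C4, which has no hydrogen in either structure, and the aryl group is on C2. C1 has two hydrogens, and N6 has none and no substituent. The methoxy and cyano groups have no bond on the list of changes.

What does the climb cost, and how far along are the bonds at its top?

A bond's progress is the share made of its change in Wiberg bond order from end to end of the path; the energies, electronic, in the gas phase, at B3LYP-D3(BJ)/def2-SVP, count from the minimum at the reactant end of the path. 29.4 kcal/mol is the barrier, -0.6 kcal/mol the reaction energy. The saddle point has C1-C2 at 2.17 Å (bond order 0.53). 49%: so far the breaking bond has come at the saddle point; over 284 steps of the class, computed alike, the median is 46%, and the middle eight tenths run from 44% to 50%: this step lies at the upper edge of that span, within a point of its end. These steps split at their median reaction energy, -6.2 kcal/mol: the more downhill half has its saddle points at a median of 45%, the other half at 47%: in this class the bonds have come less far at the saddle points of the more downhill steps; this step is of the less downhill half. Three classes computed alike, in the order of their median reaction energies, each with that median and with the median of how far the bonds have come at its saddle points: a 1,3-dipolar cycloaddition of a nitrile imine to an alkyne, 149 steps: -107.9 kcal/mol, 15%; a 1,3-dipolar cycloaddition of an azimine to an alkene, 45 steps: -26.9 kcal/mol, 39%; this step's class, 284 steps: -6.2 kcal/mol, 46%. On a next step of this step's class allow for 4 points to either side of the class's median: eight of ten or more of its steps lie within that; less far the more downhill that next step is. On the same geometries the more reliable ωB97M-V/def2-TZVP gives this step a barrier of 34.7 kcal/mol and a reaction energy of +6.0 kcal/mol. In electronic energy the path therefore ends above its start, not below. A path's ends need not be the lowest conformers: between the lowest located minima of the two sides, ωB97M-V/def2-TZVP gives an electronic reaction energy of +1.8 kcal/mol. At ωB97M-V/def2-TZVP the median reaction energy for this step's class would be about -1 kcal/mol in place of -6.2 kcal/mol.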